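`CN=[C:7]=[N:4]C.COC(OC)[C:5](=[O:3])[OH:8]`

Which bonds are new and which are gone when the two molecules of this step combine, and what stands at the reacting atoms? C7 is the central carbon of the carbodiimide `CN=[C:7]=[N:4]C`: it is double-bonded to N4 and to a second nitrogen, and each of these nitrogens bears a methyl group. C5 is the carboxyl carbon of the acid `COC(OC)[C:5](=[O:3])[OH:8]`: it carries O3 as its carbonyl oxygen and O8 with H8 as its hydroxyl group, and its carbon neighbour bears two methoxy groups and one hydrogen. The right side is a single molecule, `C/N=[C:7](/[NH:4]C)[O:3][C:5](C(OC)OC)=[O:8]`. The step drawn here, read from left to right, is an addition of a carboxylic acid to a carbodiimide over a ring of six, giving the O-acylisourea. Two bonds are new: N4-H8 forms, and C7-O3 forms. One bond is gone: O8-H8 breaks, as H8 passes from O8 to N4. N4-C7 drops to a single bond. At the carboxyl carbon, O3-C5 drops to a single bond and C5-O8 rises to a double bond. In the product, O3 links C5 to C7, and O8 is the carbonyl oxygen. C7 carries O3, N4 and, by a double bond, the other nitrogen. N4 carries the former H8, C7 and a methyl group. The geometries come from B3LYP-D3(BJ)/def2-SVP and stay the same at both levels; reaction energies are differences between the separate, relaxed molecules of the two sides; the energies are electronic, in the gas phase. The reaction energy of this step is -15.6 kcal/mol at B3LYP/def2-SVP, -21.2 kcal/mol at B3LYP-D3(BJ)/def2-SVP: a shift of -5.6 kcal/mol. For this class (49 counted steps), the same change of level shifts the reaction energy by -5.4 kcal/mol in the median, by -6.6 kcal/mol to -4.8 kcal/mol in eight of ten; this step, one of those counted, lies inside that span. On a further step of the class, take 5.4 kcal/mol off the value at B3LYP/def2-SVP, and the result estimates that step's reaction energy at B3LYP-D3(BJ)/def2-SVP; 1.2 kcal/mol is the margin, that span's farthest reach from its median; what the margin covers is the shift's spread among the counted steps, not the error of either level. Worked on this step, -15.6 kcal/mol less 5.4 kcal/mol makes -21.0 kcal/mol; the value computed at B3LYP-D3(BJ)/def2-SVP is -21.2 kcal/mol; the difference, 0.2 kcal/mol, is inside the margin.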